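`COC(=O)C[C:4](=[CH2:3])[CH-:7][N+:9]#[C:6]C`

One bond has to be made, C6-C3, and none has to be broken in the step `COC(=O)C[C:4](=[CH2:3])[CH-:7][N+:9]#[C:6]C>>COC(=O)C[C:4]1=[CH:7][N:9]=[C:6](C)[CH2:3]1`. As drawn, from left to right, this step is a 1,5-electrocyclisation of a C-vinyl nitrile ylide. In the reactant, C4 carries the side chain with the ester group and is double-bonded to the methylene end C3. C4 is also bonded to C7, which bears the formal negative charge, and C7 is bonded to N9, which bears the formal positive charge. N9 is triply bonded to C6, and C6 carries a methyl group. The atoms C3, C4, C7, N9 and C6 form an open chain with C3 and C6 at its two ends. The drawn product has a five-membered ring. In that ring, N9 lies between C7 and C6, and C3 lies between C6 and C4. As drawn, C4-C3 drops to a single bond, C7-C4 rises to a double bond, and C6-N9 drops to a double bond. C7-N9 is drawn single on both sides. No hydrogen moves: C3 stays a methylene carbon and C7 keeps its single hydrogen. The product carries neither formal charge, and the side chain with the ester group stays on C4, now a ring atom.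

Attention now turns to the path. The level is B3LYP-D3(BJ)/def2-SVP in the gas phase and the energies are given in electronic energy, unless something else is named; a barrier is counted from the minimum at the reactant end of the path. Bond orders are Wiberg bond orders in the IAO basis and charges are IAO charges. The atoms to watch are C6 and C3, the two ends of the chain. At 1% of the stretch of the path in which the bonds change the electronic energy at B3LYP-D3(BJ)/def2-SVP in the gas phase is 8.8 kcal/mol above the minimum at the reactant end of the path, with C6-C3 at 2.80 Å (bond order 0.14). Where does the transition state lie on this path? The transition state lies at 32% of the stretch of the path in which the bonds change. How far has the bond change come at that point? Judged by how far the bond change has come at the transition state, 25% (under 40% early, over 60% late), the transition state is early; the per cent of the stretch says where it lies on the way, which is another measure. Along the path the bonds change in one stage. How high does the transition state stand? The calculation gives a barrier of 12.9 kcal/mol in electronic energy above the minimum at the reactant end of the path at B3LYP-D3(BJ)/def2-SVP in the gas phase. The same structure carries a barrier of 9.9 kcal/mol in electronic energy above the minimum at the reactant end of the path at ωB97M-V/def2-TZVP//B3LYP-D3(BJ)/def2-SVP in the gas phase. Where along the stretch is the new bond C6-C3 half changed? C6-C3 is half changed at 51% of the stretch of the path in which the bonds change. Then the distance between C6 and C3 is the thing to read once more. At 97% of the stretch of the path in which the bonds change the electronic energy at B3LYP-D3(BJ)/def2-SVP in the gas phase is 27.6 kcal/mol below the minimum at the reactant end of the path, with C6-C3 at 1.67 Å (bond order 0.95). The point at 97% of that stretch is not the path's end: its energy stands 15.8 kcal/mol above the minimum at the product end of the path. The whole step has a -43.4 kcal/mol reaction energy in electronic energy between the minima at the two ends of the path at B3LYP-D3(BJ)/def2-SVP in the gas phase. This step's reaction energy is better taken from ωB97M-V/def2-TZVP, which on the same geometries gives -52.1 kcal/mol.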